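`FC(F)(F)c1ccc([N:8]=[N+:4]=[N-:1])cc1.COC(=O)O[CH:6]=[CH2:5]`

I start with the ring of atoms in which the bonds change: N1, N4, N8, C5, C6. These five reacting atoms form the ring at the saddle point. Let me place them. The azide is `FC(F)(F)c1ccc([N:8]=[N+:4]=[N-:1])cc1`. N8 carries the aryl group with its trifluoromethyl substituent. N4 sits in the middle with the positive formal charge. N1 is the terminal nitrogen with the negative formal charge. The alkene is `COC(=O)O[CH:6]=[CH2:5]`. C5 is the methylene end. C6 bears the oxygen of the methyl carbonate group.

Now the bonds. N8-C5 forms. N1-C6 forms. C5-C6 drops to a single bond. N8-N4 drops to a single bond. I check this against the product, `COC(=O)O[C@@H:6]1[N:1]=[N:4][N:8](c2ccc(C(F)(F)F)cc2)[CH2:5]1`. The aryl nitrogen is joined to the methylene carbon, and the carbonate-bearing carbon is joined to N1. Good. The whole change is `FC(F)(F)c1ccc([N:8]=[N+:4]=[N-:1])cc1.COC(=O)O[CH:6]=[CH2:5]>>COC(=O)O[C@@H:6]1[N:1]=[N:4][N:8](c2ccc(C(F)(F)F)cc2)[CH2:5]1`.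

The saddle point and the minima on both sides were optimised at B3LYP-D3(BJ)/def2-SVP in the gas phase. The other two levels are single points on those structures. What is open? How high is the barrier at the geometry's own level? What does each of the other levels make of it? How far does each of them stand from the first number?

I need a convention before any energy: barriers are counted from the separated molecules; unless something else is named they are given in electronic energy, in the gas phase, at B3LYP-D3(BJ)/def2-SVP.

I take the geometry's own level to begin with. For this cycloaddition the calculation finds a 15.0 kcal/mol barrier in electronic energy above the separated molecules at B3LYP-D3(BJ)/def2-SVP in the gas phase. Next I turn to the second level, which yields a 23.5 kcal/mol barrier in electronic energy above the separated molecules at M06-2X/def2-TZVP//B3LYP-D3(BJ)/def2-SVP in the gas phase. The third level assigns the step a 19.0 kcal/mol barrier in electronic energy above the separated molecules at PBE0-D3(BJ)/def2-TZVP//B3LYP-D3(BJ)/def2-SVP in the gas phase.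

Now the reaction energies, in the same order of levels. The ring closure comes with a reaction energy of -28.1 kcal/mol in electronic energy between the separate, relaxed molecules of the two sides at B3LYP-D3(BJ)/def2-SVP in the gas phase. Then I have a reaction energy of -27.7 kcal/mol in electronic energy between the separate, relaxed molecules of the two sides at M06-2X/def2-TZVP//B3LYP-D3(BJ)/def2-SVP in the gas phase. The third value is a reaction energy of -31.4 kcal/mol in electronic energy between the separate, relaxed molecules of the two sides at PBE0-D3(BJ)/def2-TZVP//B3LYP-D3(BJ)/def2-SVP in the gas phase.

Only the shifts against the geometry's own level remain. For the second level, in electronic energy in the gas phase, the change from B3LYP-D3(BJ)/def2-SVP to M06-2X/def2-TZVP//B3LYP-D3(BJ)/def2-SVP raises the barrier, counted from the separated molecules, by 8.5 kcal/mol. For the third level, in electronic energy in the gas phase, the change from B3LYP-D3(BJ)/def2-SVP to PBE0-D3(BJ)/def2-TZVP//B3LYP-D3(BJ)/def2-SVP raises the barrier, counted from the separated molecules, by 4.0 kcal/mol.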